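Start with what sits on the reacting atoms. In `CO[C:7](C)=[C:8]=O`, C7 carries a methoxy group and a methyl group and is double-bonded to C8, and C8 in turn is double-bonded to its own oxygen. In `COC(C[CH:6]=[O:1])OC`, C6 is an aldehyde carbon: it carries one hydrogen and a double bond to O1, and its third neighbour is a methylene group. That methylene is joined to a carbon with two methoxy groups. The drawn product is `COC(C[C@@H:6]1[C@@:7](C)(OC)[C:8](=O)[O:1]1)OC`.

Two bonds form, C7-C6 and C8-O1. C7-C8 drops to a single bond, and so does C6-O1. The product has a four-membered ring made of C6, C7, C8 and O1, and C8 keeps its doubly bonded oxygen. The step drawn here, read from left to right, is a [2+2] cycloaddition of a ketene with a carbonyl compound to a beta-lactone.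

The saddle point and the minima on both sides were optimised at B3LYP-D3(BJ)/def2-SVP in the gas phase. Every other level here is a single point on those structures. How high is the saddle point at the level of the optimisation? What does each of the other levels do to that number? Barriers are counted from the separated molecules; unless something else is named they are given in electronic energy, in the gas phase, at B3LYP-D3(BJ)/def2-SVP.

Take the changes one at a time, beginning with the dispersion term: at B3LYP-D3(BJ)/def2-SVP, in electronic energy, the D3(BJ) dispersion term lowers the barrier, counted from the separated molecules, by 7.8 kcal/mol. Next comes a change of basis set alone: set against B3LYP-D3(BJ)/def2-SVP, B3LYP-D3(BJ)/6-31G(d)//B3LYP-D3(BJ)/def2-SVP lowers the barrier, counted from the separated molecules, by 1.1 kcal/mol, both in electronic energy in the gas phase. Two levels share another functional and differ from each other in basis set. The one with the Pople-style basis comes in this way: set against B3LYP-D3(BJ)/def2-SVP, ωB97X-D/6-311+G(d,p)//B3LYP-D3(BJ)/def2-SVP raises the barrier, counted from the separated molecules, by 6.4 kcal/mol, both in electronic energy in the gas phase. Its partner reads like this: set against B3LYP-D3(BJ)/def2-SVP, ωB97X-D/def2-TZVP//B3LYP-D3(BJ)/def2-SVP raises the barrier, counted from the separated molecules, by 7.2 kcal/mol, both in electronic energy in the gas phase. The remaining level has a functional of its own: set against B3LYP-D3(BJ)/def2-SVP, ωB97M-V/def2-TZVP//B3LYP-D3(BJ)/def2-SVP raises the barrier, counted from the separated molecules, by 4.4 kcal/mol, both in electronic energy in the gas phase.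

Now the barriers themselves, in the same order. The starting point is a 15.5 kcal/mol barrier in electronic energy above the separated molecules at B3LYP-D3(BJ)/def2-SVP in the gas phase. Leaving out the dispersion term gives a 23.3 kcal/mol barrier in electronic energy above the separated molecules at B3LYP/def2-SVP//B3LYP-D3(BJ)/def2-SVP in the gas phase. The change of basis set gives a 14.4 kcal/mol barrier in electronic energy above the separated molecules at B3LYP-D3(BJ)/6-31G(d)//B3LYP-D3(BJ)/def2-SVP in the gas phase. The pair with the other functional comes to a 21.9 kcal/mol barrier in electronic energy above the separated molecules at ωB97X-D/6-311+G(d,p)//B3LYP-D3(BJ)/def2-SVP in the gas phase, and then a 22.6 kcal/mol barrier in electronic energy above the separated molecules at ωB97X-D/def2-TZVP//B3LYP-D3(BJ)/def2-SVP in the gas phase. The remaining level has a 19.8 kcal/mol barrier in electronic energy above the separated molecules at ωB97M-V/def2-TZVP//B3LYP-D3(BJ)/def2-SVP in the gas phase.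

What about the two ends of the step, the starting molecules and the ring product? The level of the optimisation has a reaction energy of -43.2 kcal/mol in electronic energy between the separate, relaxed molecules of the two sides at B3LYP-D3(BJ)/def2-SVP in the gas phase. Leaving out the dispersion term gives a reaction energy of -36.1 kcal/mol in electronic energy between the separate, relaxed molecules of the two sides at B3LYP/def2-SVP//B3LYP-D3(BJ)/def2-SVP in the gas phase. The change of basis set gives a reaction energy of -43.8 kcal/mol in electronic energy between the separate, relaxed molecules of the two sides at B3LYP-D3(BJ)/6-31G(d)//B3LYP-D3(BJ)/def2-SVP in the gas phase. The pair with the other functional comes to a reaction energy of -44.2 kcal/mol in electronic energy between the separate, relaxed molecules of the two sides at ωB97X-D/6-311+G(d,p)//B3LYP-D3(BJ)/def2-SVP in the gas phase, and then a reaction energy of -43.1 kcal/mol in electronic energy between the separate, relaxed molecules of the two sides at ωB97X-D/def2-TZVP//B3LYP-D3(BJ)/def2-SVP in the gas phase. The remaining level has a reaction energy of -44.5 kcal/mol in electronic energy between the separate, relaxed molecules of the two sides at ωB97M-V/def2-TZVP//B3LYP-D3(BJ)/def2-SVP in the gas phase.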